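Question: for the step `COC[CH2:2][S:6][S@:9](C)=[O:1]>>COC[CH:2]=[S:6].C[S:9][OH:1]`, how high is the barrier and what does the transition state look like?

The forecaster could see the structures and the bonds that change, and it could see no number of the calculation. As drawn, from left to right, this step is a syn elimination of a thiosulfinate over five centres, giving a thiocarbonyl compound and a sulfenic acid. In the reactant, C2 carries a methoxymethyl group, S6 and two hydrogens, one of which is H2. S6 is joined to S9, and S9 bears a methyl group and the oxygen O1. One bond forms, H2-O1, and two break, H2-C2 and S6-S9. On the product side C2-S6 rises to a double bond and S9-O1 drops to a single bond. The reacting atoms O1, S9, S6, C2 and H2 form a ring of five atoms at the transition state.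

The forecaster pictured O1 reaching back over this ring to take H2 from C2 as S6-S9 gave way. It reasoned that a sulfur-sulfur bond would be weaker and longer than the carbon-sulfur bond broken in the common sulfoxide elimination, and that the barrier should lie noticeably under that family's range. The weak double bond of the thiocarbonyl product was expected to make the step endothermic and to pull the barrier back up. The forecaster concluded with one figure for the barrier from these two pulls. It reasoned that C2 would be only weakly acidic and that the sulfinyl oxygen would be a moderate base, which should place H2 roughly midway between C2 and O1 with H2-C2 clearly stretched. S6-S9 was expected to lengthen strongly yet stay unbroken, since a soft, long bond should respond readily to the charge developing on S9. The forecaster concluded that a hydrogen near midway and a sulfur-sulfur bond still incomplete would make a central transition state.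

Now the answer. Here the level is ωB97M-V/def2-TZVP//B3LYP-D3(BJ)/def2-SVP in the gas phase, energies are told in electronic energy and a barrier is measured from the reactant at its lowest located minimum, save where something else is named. For the height of the step, the calculation gives a barrier that comes to 29.1 kcal/mol above the reactant at its lowest located minimum, in electronic energy at ωB97M-V/def2-TZVP//B3LYP-D3(BJ)/def2-SVP in the gas phase. The blind forecast of 27.0 kcal/mol for the barrier in electronic energy above the reactant at its lowest located minimum at ωB97M-V/def2-TZVP//B3LYP-D3(BJ)/def2-SVP in the gas phase came out 2.1 kcal/mol too low. The step as a whole carries a reaction energy that comes to 24.1 kcal/mol between the separate, relaxed molecules of the two sides, in electronic energy at ωB97M-V/def2-TZVP//B3LYP-D3(BJ)/def2-SVP in the gas phase.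

Next comes the geometry of the ring. The breaking carbon-hydrogen bond goes from H2-C2 at 1.11 Å at the reactant end of the path to H2-C2 at 1.40 Å at the transition state. The forecast of 1.38 Å for H2-C2 came out 0.02 Å too short, which counts as a hit. On the way to O1 the path passes H2-O1 at 1.20 Å and ends with H2-O1 at 0.98 Å at the product end of the path. The sulfur-sulfur bond goes from S6-S9 at 2.24 Å at the reactant end of the path to S6-S9 at 2.59 Å at the transition state. The forecast of 2.55 Å for S6-S9 came out 0.04 Å too short, which counts as a hit.

How far have the bonds come in electronic terms? Charges are IAO charges and bond orders are Wiberg bond orders in the IAO basis, at B3LYP-D3(BJ)/def2-SVP. The moving hydrogen shows H2-C2 with a bond order of 0.41 at the transition state and H2-O1 with a bond order of 0.48. The bond order of H2-C2 at the transition state, 0.41, and that of S6-S9, 0.41, are about the same. The heavy atoms that stay joined carry C2-S6 with a bond order of 1.36 at the transition state and S9-O1 with a bond order of 1.09.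

The atoms around the moving hydrogen can be followed by their charges. The hydrogen itself carries 0.16 e on H2 at the reactant end of the path and then 0.25 e on H2 at the transition state. The oxygen that receives it carries -0.79 e on O1 at the reactant end of the path and then -0.64 e on O1 at the transition state. The carbon that gives it up carries -0.34 e on C2 at the reactant end of the path and then -0.38 e on C2 at the transition state. The sulfur joined to that carbon carries -0.12 e on S6 at the reactant end of the path and then -0.04 e on S6 at the transition state.

The progress of each bond along the path completes the account. H2-C2 stands at 57% of its change in bond order, while H2-O1 stands at 56% of its change in bond order. H2-C2 and H2-O1 are about equally far along at the transition state. S6-S9 stands at 50% of its change in bond order at the transition state. On average the three forming and breaking bonds stand at 54% of their change in bond order, with a synchronicity of 0.96 at the transition state. That leaves the look of the saddle point: the blind forecast that the transition state would be central holds: this is a central transition state.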